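As drawn, `O=C[C:9]([CH:6]=[CH2:3])=[CH2:5].C/[N:4]=[CH:8]/c1ccncc1>>C[N:4]1[CH2:5][C:9](C=O)=[CH:6][CH2:3][C@H:8]1c1ccncc1` places a formyl group on C9, the internal carbon bonded to both C5 and C6, while C5 and C3 are bare methylene ends. In the other partner a methyl group sits on N4 and a pyridine ring sits on C8, and N4 bears no formal charge and no proton. Two new bonds are drawn, C3-C8 and C5-N4, and they close a six-membered ring. C6-C9 rises to a double bond, while C3-C6, C9-C5 and C8-N4 each drop to a single bond.

The step drawn here, read from left to right, is a hetero-Diels-Alder reaction of a diene with a heterodienophile.

The forecaster reasoned that the formyl group on C9 would make the diene electron poor. It thought the pyridine ring would leave the imine moderately electron poor as well. The forecaster judged that the orbital match would be modest. It reasoned that the neutral imine would miss the acceleration of a cationic iminium. The forecaster concluded that neither partner would do much to speed the other. The forecaster expected the exchange of two pi bonds for two sigma bonds to make the reaction strongly exothermic. It expected the strong carbon-nitrogen pi bond and a loss of the formyl group's conjugation to offset part of that, but it was mistaken about that loss, since in the drawn product the formyl group is still conjugated, now with the C6-C9 double bond.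

For the energies that come next, here the level is ωB97M-V/def2-TZVP//B3LYP-D3(BJ)/def2-SVP in the gas phase, energies are told in electronic energy and a barrier is measured from the separated molecules, save where something else is named. The calculation finds a barrier of 13.3 kcal/mol in electronic energy above the separated molecules at ωB97M-V/def2-TZVP//B3LYP-D3(BJ)/def2-SVP in the gas phase for this step. The blind forecast of 26.0 kcal/mol for the barrier in electronic energy above the separated molecules at ωB97M-V/def2-TZVP//B3LYP-D3(BJ)/def2-SVP in the gas phase turned out 12.7 kcal/mol too high.

One saddle point can be quoted in several kinds of energy, and these can be taken in turn. The first stop is a barrier of 15.2 kcal/mol in electronic energy with zero-point energy above the separated molecules at ωB97M-V/def2-TZVP//B3LYP-D3(BJ)/def2-SVP in the gas phase. Next comes a barrier of 14.5 kcal/mol in enthalpy above the separated molecules at ωB97M-V/def2-TZVP//B3LYP-D3(BJ)/def2-SVP in the gas phase. The step to free energy yields a barrier of 28.5 kcal/mol in free energy (harmonic, 1 atm) above the separated molecules at ωB97M-V/def2-TZVP//B3LYP-D3(BJ)/def2-SVP in the gas phase. The treatment of low modes after Grimme gives each vibration an entropy between that of a harmonic oscillator and that of a free rotor, closer to the rotor the softer the vibration, while zero-point energy and enthalpy stay harmonic. This treatment gives a barrier of 29.4 kcal/mol in free energy (low modes after Grimme, 1 atm) above the separated molecules at ωB97M-V/def2-TZVP//B3LYP-D3(BJ)/def2-SVP in the gas phase. A change of standard state on the harmonic footing gives a barrier of 26.6 kcal/mol in free energy (harmonic, 1 M) above the separated molecules at ωB97M-V/def2-TZVP//B3LYP-D3(BJ)/def2-SVP in the gas phase. Both treatments at once give a barrier of 27.5 kcal/mol in free energy (low modes after Grimme, 1 M) above the separated molecules at ωB97M-V/def2-TZVP//B3LYP-D3(BJ)/def2-SVP in the gas phase.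

The level of theory is the other thing that varies here, on unchanged geometries. One set of structures, the saddle point and the minima on both sides as optimised at B3LYP-D3(BJ)/def2-SVP, gives a barrier in electronic energy above the separated molecules in the gas phase of 6.4 kcal/mol at B3LYP-D3(BJ)/def2-SVP, 6.7 kcal/mol at B3LYP-D3(BJ)/6-31G(d), 6.9 kcal/mol at PBE0-D3(BJ)/def2-TZVP, 12.5 kcal/mol at ωB97X-D/def2-TZVP and 13.3 kcal/mol at ωB97M-V/def2-TZVP. Measured against the starting level, the three shifts can be read one by one. For the first, going from B3LYP-D3(BJ)/def2-SVP to B3LYP-D3(BJ)/6-31G(d)//B3LYP-D3(BJ)/def2-SVP, in electronic energy in the gas phase, moves the barrier, counted from the separated molecules, by 0.3 kcal/mol: the two values count as about the same. Likewise, going from B3LYP-D3(BJ)/def2-SVP to PBE0-D3(BJ)/def2-TZVP//B3LYP-D3(BJ)/def2-SVP, in electronic energy in the gas phase, moves the barrier, counted from the separated molecules, by 0.5 kcal/mol: the two values count as about the same. Lastly, going from B3LYP-D3(BJ)/def2-SVP to ωB97X-D/def2-TZVP//B3LYP-D3(BJ)/def2-SVP, in electronic energy in the gas phase, raises the barrier, counted from the separated molecules, by 6.1 kcal/mol.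

The path ends at the product ring. The step has a -23.7 kcal/mol reaction energy in electronic energy between the minima at the two ends of the path at ωB97M-V/def2-TZVP//B3LYP-D3(BJ)/def2-SVP in the gas phase. The geometry's own level gives a -21.9 kcal/mol reaction energy in electronic energy between the minima at the two ends of the path at B3LYP-D3(BJ)/def2-SVP in the gas phase. The calculation also yields a -37.1 kcal/mol reaction energy in electronic energy between the separate, relaxed molecules of the two sides at ωB97M-V/def2-TZVP//B3LYP-D3(BJ)/def2-SVP in the gas phase. The blind forecast of -25.0 kcal/mol for the reaction energy in electronic energy between the separate, relaxed molecules of the two sides at ωB97M-V/def2-TZVP//B3LYP-D3(BJ)/def2-SVP in the gas phase turned out 12.1 kcal/mol too high.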